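Student: In the addition of `[CH:7]#[N+:1][CH2-:6]` to `[CH2:3]=[CH:9]COC`, what happens to the two new bonds along the way, and where does the top of the hill lie?

Tutor: Start with the bonds that have to be made. C7-C3 forms and C6-C9 forms, and nothing is marked as breaking. To find these atoms, read the labelled structures. In `[CH:7]#[N+:1][CH2-:6]` the nitrogen N1 carries the formal positive charge and stands between two carbons: C7, a carbon with one hydrogen, drawn with a triple bond to N1, and C6, a methylene carbon that carries the formal negative charge. In `COC[CH:9]=[CH2:3]` the reacting atoms are the two carbons of the double bond: C3 is the terminal methylene end, and C9 is the inner carbon, the one that bears the methoxymethyl group.

Now look at the product, `COC[C@@H:9]1[CH2:6][N:1]=[CH:7][CH2:3]1`. C7 is joined to C3 and C6 is joined to C9, so a ring closes. It is a five-membered ring, made of three atoms from one partner and two from the other. C3-C9 drops to a single bond, and C7-N1 drops from a triple to a double bond. The methoxymethyl group stays on C9 and takes no part in the bond changes; C9 is now a stereocentre in the drawing.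

That leaves the questions the drawings cannot settle. How high is the barrier? Where on the path does the transition state lie? Which of the two new bonds has come further there? Is there one stage or are there several?

Two conventions are needed for the walk from the reactant end to the product end. For the energies, barriers are counted from the complex of the two partners; unless something else is named they are given in electronic energy, in the gas phase, at B3LYP-D3(BJ)/def2-SVP. For the bonds, charges are IAO charges and bond orders are Wiberg bond orders in the IAO basis.

The thing to watch is the pair of carbon-carbon distances between the partners, each with its bond order. Take a point on the reactant side of the stretch: 24% into the stretch of the path in which the bonds change, the electronic energy at B3LYP-D3(BJ)/def2-SVP in the gas phase stands at 7.1 kcal/mol above the complex of the two partners; C7-C3 is 2.51 Å long (bond order 0.17), C6-C9 is 2.62 Å long (0.14).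

Next, the top itself. In the calculation, the transition state comes at 35% of the stretch of the path in which the bonds change. The climb to it comes out as a barrier in electronic energy above the complex of the two partners at B3LYP-D3(BJ)/def2-SVP in the gas phase that comes to 8.2 kcal/mol. A second energy on the same geometries yields a barrier in electronic energy above the complex of the two partners at ωB97M-V/def2-TZVP//B3LYP-D3(BJ)/def2-SVP in the gas phase that comes to 9.6 kcal/mol.

How does this place compare with the bond changes themselves? Judged by how far the bond changes have come, the transition state is early. As for your question about the two new bonds, at the transition state, C7-C3 and C6-C9 are about equally far along. Their midpoints can be named as well: C7-C3 reaches half of its change at 53% of the stretch of the path in which the bonds change, and C6-C9 reaches half of its change at 54% of that stretch.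

On the number of stages, the path has a single stage.

Finally, go to the product end and look at the same two distances once more, now inside the closing ring, and at where the energy stands relative to the starting complex: 96% into the stretch of the path in which the bonds change, the electronic energy at B3LYP-D3(BJ)/def2-SVP in the gas phase stands at 50.9 kcal/mol below the complex of the two partners; C7-C3 is 1.66 Å long (bond order 0.95), C6-C9 is 1.79 Å long (0.90).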